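The trifluoromethyl member is `CC/[CH:7]=[N+:1](/C)[O-:8].FC(F)(F)[CH:3]=[CH2:4]>>CC[C@@H:7]1[N:1](C)[O:8][C@@H:3](C(F)(F)F)[CH2:4]1`, and the methyl member is `CC/[CH:7]=[N+:1](/C)[O-:8].C[CH:3]=[CH2:4]>>CC[C@@H:7]1[N:1](C)[O:8][C@@H:3](C)[CH2:4]1`. Taken from left to right as drawn, each of the two reactions is a 1,3-dipolar cycloaddition of a nitrone to an alkene.

Both reactions have the same nitrone on the left-hand side: C7 bears an ethyl group and is double-bonded to N1, and N1 carries a methyl group and O8, with a formal positive charge on N1 and a formal negative charge on O8. Beside it stands an alkene with a double bond between C3 and C4, where C4 is a methylene end. The right-hand side of each reaction is one uncharged molecule, with a five-membered ring made up of N1, O8, C3, C4 and C7. Two bonds are new on that side: C7-C4 forms and O8-C3 forms. C7-N1 drops to a single bond, and C4-C3 drops to a single bond. The formal charges on N1 and O8 are gone. The one group that is changed stands on C3: a trifluoromethyl group in the trifluoromethyl member, a methyl group in the methyl member. It sits directly on an atom whose bonds change, on both sides of the reaction: on the left on an alkene carbon, on the right on the ring carbon bonded to O8 and C4. In the trifluoromethyl member the three fluorine atoms sit on the group's own carbon, one atom removed from C3.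

A reaction energy is, for both members, the difference between the separate, relaxed molecules of the two sides, left-hand side subtracted from right-hand side; the structures of reactants and products were optimised once, in the gas phase, and both media use them; neither the kind of energy nor the level changes: each number is an electronic reaction energy at B3LYP-D3(BJ)/def2-SVP; reaction energies are ranked with their signs, the more negative being the lower, and not ranked at 1.0 kcal/mol or less apart. In the gas phase the reaction energy of the trifluoromethyl member is -31.9 kcal/mol and that of the methyl member -30.6 kcal/mol, so that the trifluoromethyl member lies 1.3 kcal/mol lower. The trifluoromethyl member has a reaction energy of -28.2 kcal/mol in a conductor-like polarizable continuum model of acetonitrile, the methyl member one of -26.6 kcal/mol: a difference of 1.6 kcal/mol, and the trifluoromethyl member lies lower. The methyl member's reaction energy less the trifluoromethyl member's equals the energy of an exchange on paper, in which the methyl member's reaction runs forwards and the trifluoromethyl member's backwards. The trifluoromethyl member's reaction energy shifts by +3.7 kcal/mol between the gas phase and the conductor-like model of acetonitrile; the methyl member's shifts by +4.0 kcal/mol; the difference reads +1.3 kcal/mol in the gas phase and +1.6 kcal/mol in the conductor-like model of acetonitrile and so changes by 0.3 kcal/mol. Within the class (542 counted pairs from 654 reactions), signs aside, the median is 4.0 kcal/mol for a reaction energy's shift and 0.7 kcal/mol for a difference's change, and 1.4 kcal/mol bounds the change in eight pairs out of ten; a lower member is named in the gas phase in 389 pairs; in the conductor-like model of acetonitrile that member stays lower in 333, gives way in none, and the call is too close in 56; this pair was itself counted for the class. Given a further pair from this class, the difference in the gas phase is kept as the estimate in the conductor-like model of acetonitrile, with 1.4 kcal/mol either way covering eight cases out of ten; in 333 of the 389 ranked pairs the lower member stays the same; for a single reaction energy the median shift is 4.0 kcal/mol: at least twice a difference's 0.7 kcal/mol; the accuracy of the continuum model is not what these counts test. Carried over unchanged, this pair's difference would be off by 0.3 kcal/mol, within the 1.4 kcal/mol allowed; in the gas phase as in the conductor-like model of acetonitrile, the lower reaction energy belongs to the trifluoromethyl member.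

How often such an estimate holds was counted on some computed cases of the class; for further cases it may hold less often.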